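Let us look at what sits on the reacting atoms. The acid is `C[C:2](O)=[O:6]`: C2 carries a methyl group, a hydroxyl group and the doubly bonded oxygen O6. The other reactant is `N=[C:7]=[CH2:3]`: C7 is the central carbon, doubly bonded on one side to an imine nitrogen that bears a hydrogen and on the other side to the methylene carbon C3. The product is `[H]/N=[C:7]1/[C:2](C)(O)[O:6][CH2:3]1`, a ring of four atoms made of C2, O6, C3 and C7, with the imine nitrogen outside the ring on C7.

Which bonds have to change? C2-C7 forms and O6-C3 forms. C2-O6 drops to a single bond, and C3-C7 drops to a single bond. Nothing is broken outright, so the reacting atoms close a ring of four atoms at the saddle point.

What would one say from the drawing alone? The forecaster reasoned that closing two double bonds onto each other in four centres is electronically disfavoured, so the barrier should be high. It reasoned further that C7 and C2 are both the electron-poor atoms of their partners, while O6 and C3 were thought to be both electron-rich. The forecaster concluded that neither new bond is matched in polarity, and it expected the barrier to go up again for that. The forecaster argued that two carbons overlap better, so the carbon-carbon bond should be the more developed at the saddle point and the oxygen-carbon contact should stay long. The forecaster thought that the imine nitrogen could take up electron density from C7, which would help the carbon-carbon bond.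

The energies are electronic energies at B3LYP-D3/TZVP in the gas phase, each side as the set optimised it, each molecule on its own: the energies and the saddle point come from the RGD1 data set, which assigned the saddle point to this reaction with a trained classifier and reports no path followed from it at a DFT level. Ours are the bond orders (Wiberg, IAO basis) and the IAO charges, at B3LYP-D3(BJ)/def2-SVP on the set's geometries.

Now we turn to the geometry of the ring. The calculation gives lengths of 1.91 Å for C2-C7 and 2.07 Å for O6-C3 at the transition state. On the carbon-carbon distance: the forecast of 1.95 Å for C2-C7 was 0.04 Å too long, which counts as a hit. On the oxygen-carbon distance: the forecast of 2.30 Å for O6-C3 was 0.23 Å too long.

How far has each new bond come? On the shares of change: C2-C7 stands at 44% of its change in bond order, and O6-C3 stands at 34% of its change in bond order. On the two forming bonds set side by side: the blind forecast that C2-C7 would be further along than O6-C3 at the transition state has the numbers leaning in its favour: they put C2-C7 ahead, though not by enough on every measure for a firm call. The two former double bonds show up in the calculation as C3-C7 with a bond order of 1.28 at the transition state and C2-O6 with a bond order of 1.22. On where this picture stands between the two sides: the saddle point is early.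

How is the charge spread over the ring? The calculation puts 0.53 e on C2 at the transition state and 0.05 e on C7. On the other pair it puts -0.60 e on O6 and -0.12 e on C3.

Only now do we ask how high the climb is. The calculation gives a barrier above the separate reactants that comes to 75.7 kcal/mol. On that height: the blind forecast of 38.0 kcal/mol for the barrier was 37.7 kcal/mol too low. For the two sides the calculation gives a reaction energy of 8.8 kcal/mol. For the way back it gives a 66.9 kcal/mol reverse barrier above the product.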